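Which bonds have to be made and broken here? Look at the step as drawn: `CC[C:2]#[N+:9][N-:5]/[C:4](OC)=[N:6]/C>>CC[c:2]1[n:9][n:5][c:4](OC)[n:6]1C`. One bond forms, C2-N6, and none breaks. Around that new bond the drawing rearranges: C2-N9 drops from a triple to a double bond, C4-N6 drops to a single bond and N5-C4 rises to a double bond. The product is a five-membered ring carrying an ethyl, a methoxy and a methyl group. The step drawn here, read from left to right, is a ring closure of an N-imidoyl nitrile imine to a 4H-1,2,4-triazole.

So what is open? How high is the barrier of this step? And which number do you mean when one saddle point can be quoted in several ways? Does that number move with the kind of energy, with the level, with the medium?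

You need a convention before any energy. What follows is electronic energy at ωB97M-V/def2-TZVP on geometries from B3LYP-D3(BJ)/def2-SVP in the gas phase, with each barrier counted from the reactant at its lowest located minimum, wherever nothing else is named. For this saddle point the calculation gives a 4.0 kcal/mol barrier at ωB97M-V/def2-TZVP//B3LYP-D3(BJ)/def2-SVP in the gas phase, in electronic energy, above the reactant at its lowest located minimum.

Now go from one kind of energy to the next. Zero-point energy comes in, and you have a 3.6 kcal/mol barrier at ωB97M-V/def2-TZVP//B3LYP-D3(BJ)/def2-SVP in the gas phase, in electronic energy with zero-point energy, above the reactant at its lowest located minimum. Enthalpy is the next kind, with a 3.1 kcal/mol barrier at ωB97M-V/def2-TZVP//B3LYP-D3(BJ)/def2-SVP in the gas phase, in enthalpy, above the reactant at its lowest located minimum. At B3LYP-D3(BJ)/def2-SVP in the gas phase, enthalpy in place of electronic energy moves the barrier, counted from the reactant at its lowest located minimum, by 0.9 kcal/mol: the two values count as about the same. And free energy? Here you find a 4.8 kcal/mol barrier at ωB97M-V/def2-TZVP//B3LYP-D3(BJ)/def2-SVP in the gas phase, in free energy (harmonic, 1 atm), above the reactant at its lowest located minimum. At B3LYP-D3(BJ)/def2-SVP in the gas phase, free energy (harmonic, 1 atm) in place of electronic energy moves the barrier, counted from the reactant at its lowest located minimum, by 0.8 kcal/mol: the two values count as about the same.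

What about the soft vibrations? The treatment of low modes after Grimme puts each vibration's entropy between that of a harmonic oscillator and that of a free rotor, the softer vibrations lying toward the rotor, while zero-point energy and enthalpy stay harmonic. With that treatment you read a 4.4 kcal/mol barrier at ωB97M-V/def2-TZVP//B3LYP-D3(BJ)/def2-SVP in the gas phase, in free energy (low modes after Grimme, 1 atm), above the reactant at its lowest located minimum.

Then the standard state. The harmonic free energy now comes to a 4.8 kcal/mol barrier at ωB97M-V/def2-TZVP//B3LYP-D3(BJ)/def2-SVP in the gas phase, in free energy (harmonic, 1 M), above the reactant at its lowest located minimum. The low-mode treatment gives a 4.4 kcal/mol barrier at ωB97M-V/def2-TZVP//B3LYP-D3(BJ)/def2-SVP in the gas phase, in free energy (low modes after Grimme, 1 M), above the reactant at its lowest located minimum.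

Next, keep the geometries and change the level. The barrier in electronic energy above the reactant at its lowest located minimum in the gas phase, always with the saddle point and the minima on both sides as optimised at B3LYP-D3(BJ)/def2-SVP, comes to 5.3 kcal/mol at B3LYP-D3(BJ)/def2-SVP, 5.7 kcal/mol at B3LYP/6-31G(d), 4.8 kcal/mol at ωB97X-D/6-311+G(d,p) and 4.0 kcal/mol at ωB97M-V/def2-TZVP. How do these stand against the geometry's own level? Set against B3LYP-D3(BJ)/def2-SVP, B3LYP/6-31G(d)//B3LYP-D3(BJ)/def2-SVP moves the barrier, counted from the reactant at its lowest located minimum, by 0.4 kcal/mol: the two values count as about the same; both barriers are in electronic energy in the gas phase. Set against B3LYP-D3(BJ)/def2-SVP, ωB97X-D/6-311+G(d,p)//B3LYP-D3(BJ)/def2-SVP moves the barrier, counted from the reactant at its lowest located minimum, by 0.5 kcal/mol: the two values count as about the same; both barriers are in electronic energy in the gas phase.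

Last, what does a surrounding continuum do? Take the first solvent: going from the gas phase to a conductor-like polarizable continuum model of toluene at B3LYP-D3(BJ)/def2-SVP, in electronic energy, moves the barrier, counted from the reactant at its lowest located minimum, by 0.6 kcal/mol: the two values count as about the same. The other model of it tells you that going from the gas phase to the SMD (solvation model based on density) continuum model of toluene at B3LYP-D3(BJ)/def2-SVP, in electronic energy, moves the barrier, counted from the reactant at its lowest located minimum, by 0.7 kcal/mol: the two values count as about the same. Turn to the second solvent, and going from the gas phase to a conductor-like polarizable continuum model of acetonitrile at B3LYP-D3(BJ)/def2-SVP, in electronic energy, raises the barrier, counted from the reactant at its lowest located minimum, by 1.2 kcal/mol. Its other model tells you that going from the gas phase to the SMD (solvation model based on density) continuum model of acetonitrile at B3LYP-D3(BJ)/def2-SVP, in electronic energy, raises the barrier, counted from the reactant at its lowest located minimum, by 1.2 kcal/mol.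

Where does the step lead? The step shows a -52.2 kcal/mol reaction energy at B3LYP-D3(BJ)/def2-SVP in the gas phase, in electronic energy, between the minima at the two ends of the path. It also shows a -58.9 kcal/mol reaction energy at ωB97M-V/def2-TZVP//B3LYP-D3(BJ)/def2-SVP in the gas phase, in electronic energy, between the minima at the two ends of the path.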